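The bonds that have to be made and broken are read from the labelled reaction `O=[S:3]1(=O)[CH2:7][C:1](c2ccccc2Cl)=[C:6](C(F)(F)F)[CH2:8]1>>O=[S:3]=O.FC(F)(F)[C:6]([C:1](c1ccccc1Cl)=[CH2:7])=[CH2:8]`. As drawn, from left to right, this step is a cheletropic loss of sulfur dioxide from a 3-sulfolene to a diene. The reactant is a neutral five-membered ring of S3, C7, C1, C6 and C8. S3 is a sulfone sulfur: besides its two ring bonds, to C7 and C8, it carries two oxygen atoms, each drawn with a double bond. C7 and C8 are methylene carbons, each with two hydrogens. They flank the carbon-carbon double bond of the ring, C1-C6: C7 is bonded to C1, and C8 is bonded to C6. The two alkene carbons bear different substituents. C1 carries a phenyl ring with chlorine on the carbon next to the point of attachment, and C6 carries a trifluoromethyl group. C7-S3 lies on the side of the aryl group, and C8-S3 lies on the side of the trifluoromethyl group. Two bonds break: C7-S3 and C8-S3. No bond forms between atoms that are unbonded in the reactant. Both breaking bonds end at S3, which leaves as sulfur dioxide with its two oxygen atoms and no carbon neighbour. C7-C1 rises to a double bond, and C6-C8 rises to a double bond. C1-C6 drops to a single bond. The ring is gone, and the organic product is an open chain of four carbons with methylene ends at C7 and C8. The aryl ring, its chlorine and the three fluorine atoms of the trifluoromethyl group stay as drawn on both sides. Barriers from the reactant at its lowest located minimum, in electronic energy, in the gas phase, on geometries optimised at B3LYP-D3(BJ)/def2-SVP. This step's barrier is 20.5 kcal/mol at B3LYP-D3(BJ)/def2-SVP and 26.8 kcal/mol at B3LYP-D3(BJ)/def2-TZVP: it moves by +6.3 kcal/mol. Among the 477 steps of its class computed alike the median move is +5.2 kcal/mol; between +3.7 kcal/mol and +6.3 kcal/mol lie eight of ten: this step lies at the upper edge of that span. What to allow for on a next step of this class computed alike: 1.5 kcal/mol around the barrier at B3LYP-D3(BJ)/def2-SVP with the class's median added, as in eight of ten or more of these steps. For this step too the sum came within the allowance: 25.7 kcal/mol, 1.1 kcal/mol from its barrier at B3LYP-D3(BJ)/def2-TZVP. This step's barrier is better taken from ωB97M-V/def2-TZVP, which on the same geometries gives 34.5 kcal/mol.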